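`COC[C@@H:7]([C:3](C)=[O:6])[Si:2](C)(C)C`

Two bonds decide this case, Si2-O6, which has to be made, and Si2-C7, which has to be broken, in this reaction: `COC[C@@H:7]([C:3](C)=[O:6])[Si:2](C)(C)C>>COC/[CH:7]=[C:3](/C)[O:6][Si:2](C)(C)C`. The step drawn here, read from left to right, is a 1,3-shift of a silyl group from carbon to oxygen.

What do you have on the left? A ketone: C3 carries a methyl group and is double-bonded to O6. Its neighbour C7 is the carbon that holds the silicon. And what sits on C7? Four different things: a hydrogen, a methoxymethyl group, C3 and Si2, so C7 is a stereocentre, and the drawing gives it a defined configuration. Si2 carries three methyl groups beside its bond to C7. Now trace the path from Si2 to O6 in the reactant. It runs through C7 and C3, so two carbons stand between the silicon and the oxygen that has to receive it.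

Take the changes one by one. Si2-C7 breaks. Si2-O6 forms. Two further bonds change in the carbon-oxygen skeleton. C7-C3 rises to a double bond. C3-O6 drops to a single bond. Does anything else move? The methoxymethyl group, the hydrogen on C7, the methyl group on C3 and the three methyl groups on Si2 all stay on the atoms that held them.

What is new on the right? A silyl enol ether, in which O6 links C3 to Si2, and C7 is a stereocentre no longer. The drawing places the methoxymethyl group and the methyl group on C3 on opposite sides of the new double bond.

Barriers from the reactant at its lowest located minimum, in electronic energy, in the gas phase, on geometries optimised at B3LYP-D3(BJ)/def2-SVP. -4.0 kcal/mol: by so much this step's barrier moves from B3LYP-D3(BJ)/def2-SVP, 37.0 kcal/mol, to ωB97M-V/def2-TZVP, 33.0 kcal/mol. The class's own record, 118 steps computed alike: a median move of -3.5 kcal/mol, eight of ten from -4.1 kcal/mol to -2.7 kcal/mol: this step lies inside that span. What to allow for on a next step of this class computed alike: 0.8 kcal/mol around the barrier at B3LYP-D3(BJ)/def2-SVP with the class's median added, as in eight of ten or more of these steps. On this step itself 37.0 kcal/mol with the median added gives 33.5 kcal/mol, 0.5 kcal/mol from the 33.0 kcal/mol at ωB97M-V/def2-TZVP: within that allowance; with nothing added the two barriers lie 4.0 kcal/mol apart; this step is one of the 118 steps counted.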